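`[Pd+:2]<-1([CH2:1][CH2:4]c2cc3c([nH]c(C(F)(F)F)n3)cc2Br)<-[P:5](c2ccccc2)(c2ccccc2)CCC[P:6]1(c1ccccc1)c1ccccc1`

Some things stay the same on both sides. Pd2 keeps its chelate through P5 and P6, and every phosphorus keeps its phenyl groups. The fused aromatic ring system stays on C4, with its bromine beside that attachment and its trifluoromethyl group on the carbon between the ring nitrogens. The hydrogen on the ring nitrogen stays too. Here is the step: `[Pd+:2]<-1([CH2:1][CH2:4]c2cc3c([nH]c(C(F)(F)F)n3)cc2Br)<-[P:5](c2ccccc2)(c2ccccc2)CCC[P:6]1(c1ccccc1)c1ccccc1>>[PdH+:2]<-1<-2(<-[CH:4](=[CH2:1]2)c2c(Br)cc3[nH]c(nc3c2)C(F)(F)F)<-[P:5](CCC[P:6]1(c1ccccc1)c1ccccc1)(c1ccccc1)c1ccccc1`. What happens here is the loss of a beta hydrogen from a cationic palladium alkyl to the metal. In the starting complex Pd2 holds bis(diphenylphosphino)propane. The structures and energies were computed with the neural network potential OrbMol v2. I look at the chain first. At the start C1 is a methylene bonded to Pd2, and C4 beside it carries H4 and the aromatic ring system. At the end C1 and C4 share a double bond. By the drawing, Pd2-H4 forms, and C4-H4 breaks; C4 joins Pd2 as part of the bound alkene. That settles which atoms move. The system holds a single positive charge in all, with no counterion. The drawing leaves some things open, and I put them as questions. Is H4 already touching the metal before it leaves C4? At the start H4 and C4 are held by Pd2 in an agostic contact that is not drawn. Which groups face each other across Pd2? At the start C1 stands across Pd2 from P5, at the end the former H4 from P6; rearranged forms were not examined. I follow the atoms by their labels now, from the outset through the top to the finish. How far has H4 travelled by the top? At the outset C4-H4 is 1.17 Å, at the top 1.66 Å. Pd2-H4 is 1.60 Å at the top and 1.56 Å at the finish. Does the metal keep its hold on C4 along the way? Pd2-C4 moves from 2.32 Å at the outset to 2.25 Å at the top. What becomes of the bond from Pd2 to C1 as the chain turns into an alkene? At the outset Pd2-C1 is 2.03 Å, at the top 2.14 Å, at the finish 2.30 Å. C1-C4 goes from 1.50 Å at the outset to 1.41 Å at the top and to 1.37 Å at the finish. The angle C1-Pd2-P6 runs from 95° at the outset to 95° at the top and to 87° at the finish. Do the phosphorus atoms take part in the change? Pd2-P6 passes from 2.24 Å through 2.32 Å at the top to 2.36 Å. At the outset Pd2-P5 is 2.35 Å, at the top 2.30 Å, at the finish 2.25 Å. I leave the geometry here and turn to the energies. OrbMol v2 aims to copy ωB97M-V/def2-TZVPD, and a small network taught at this level on like steps corrected its electronic energies. Zero-point energy is missing from the electronic energies, while a hydrogen moves in this step. Values are gas-phase electronic energy, measured from the first minimum. I read off a barrier that comes to 4.1 kcal/mol. A single initial conformer underlies the barrier. End minus start is 0.8 kcal/mol, too little to call one the lower. Just this step of the cycle was calculated.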